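`COC[N+:4]([B-:1](C)(C)[CH2:5][CH:2]=[CH2:6])=[CH2:8]`

The bond to be made is C6-C8 and the bond to be broken is C5-B1, in the step `COC[N+:4]([B-:1](C)(C)[CH2:5][CH:2]=[CH2:6])=[CH2:8]>>COC[N:4]([B:1](C)C)[CH2:8][CH2:6][CH:2]=[CH2:5]`. As drawn, from left to right, this step is a transfer of the allyl group from boron to the imine carbon within the adduct of an allylborane with an imine, over a ring of six, giving an aminoborane. The reactant carries a formal positive charge on N4 and a formal negative charge on B1, and these two atoms are bonded to each other. B1 bears two methyl groups and the allyl group, attached through its methylene carbon C5; C5 is singly bonded to C2, and C2 is doubly bonded to the terminal methylene carbon C6. N4 bears a methoxymethyl group and is doubly bonded to the methylene carbon C8. In the same step N4-C8 drops to a single bond and C6-C2 drops to a single bond, while C2-C5 rises to a double bond. New in the product is the chain running from N4 through C8 and C6 to C2, with C5 as its terminal alkene carbon; B1 now bears two methyl groups and N4, and the product is neutral as drawn. In the calculation the reacting atoms form a ring of six atoms at the saddle point, in the chair shape. Electronic energies in the gas phase, barriers from the reactant at its lowest located minimum; both levels on geometries from B3LYP-D3(BJ)/def2-SVP. 3.0 kcal/mol at B3LYP-D3(BJ)/def2-SVP, 4.0 kcal/mol at B3LYP-D3(BJ)/def2-TZVP: this step's barrier moves by +1.0 kcal/mol between the two. In its class 192 steps are computed alike, median move +1.4 kcal/mol; eight of ten moves range from +1.0 kcal/mol to +1.9 kcal/mol: this step lies at the lower edge of that span. On a next step computed alike the B3LYP-D3(BJ)/def2-SVP barrier and the class's median together estimate the barrier that B3LYP-D3(BJ)/def2-TZVP would give, allowance 0.5 kcal/mol: no fewer than eight of ten counted steps lay within the allowance. Taken as it is, this step's barrier at B3LYP-D3(BJ)/def2-SVP misses the one at B3LYP-D3(BJ)/def2-TZVP by 1.0 kcal/mol; the median puts the sum at 4.4 kcal/mol, a distance of 0.4 kcal/mol: within the allowance. This step is one of the 192 steps counted.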